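`c1csc([C:1]#[N+:7][O-:4])c1.COC(=O)[C:8](Br)=[CH2:9]`

What is the barrier of the step below, given that one and the same saddle point can be quoted as several different numbers?

On the first partner, C1 carries a thiophene ring and a triple bond to N7, and N7, with a formal positive charge, carries O4, with a formal negative charge. On the second partner, C8 carries a bromine atom and a methyl ester group and is double-bonded to C9, a bare methylene end. The reaction as drawn is `c1csc([C:1]#[N+:7][O-:4])c1.COC(=O)[C:8](Br)=[CH2:9]>>COC(=O)[C@@:8]1(Br)[O:4][N:7]=[C:1](c2cccs2)[CH2:9]1`. As drawn, from left to right, this step is a 1,3-dipolar cycloaddition of a nitrile oxide to an alkene. Two bonds form, C1-C9 and O4-C8. C9-C8 drops to a single bond, and C1-N7 drops to a double bond. In the optimised transition state the reacting atoms form a ring of five atoms, and the shape is s-cis: the non-reacting carbonyl group on C8 has its oxygen on the same side of its bond to C8 as the double bond C9-C8.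

How high is this saddle point, from which starting point is it counted, and what happens to the number when the level of theory changes? The convention comes first: unless something else is named, barriers are counted from the separated molecules and given in electronic energy, in the gas phase, at ωB97M-V/def2-TZVP//B3LYP-D3(BJ)/def2-SVP. The calculation gives a barrier of 10.9 kcal/mol in electronic energy above the separated molecules at ωB97M-V/def2-TZVP//B3LYP-D3(BJ)/def2-SVP in the gas phase.

That zero is one of two. The two partners also form a complex, the minimum at the reactant end of the path. From this complex the step has a barrier of 17.4 kcal/mol in electronic energy above the complex of the two partners at ωB97M-V/def2-TZVP//B3LYP-D3(BJ)/def2-SVP in the gas phase. How far apart do the two zeros lie at the level of the geometry? Counted from the complex of the two partners the barrier in electronic energy at B3LYP-D3(BJ)/def2-SVP in the gas phase is 8.9 kcal/mol higher than counted from the separated molecules. The depth of the complex is no sharp number here: in a double-zeta basis close partners borrow each other's basis functions, and that lowers both the complex and the transition state by a few kcal/mol against the separated molecules.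

Next comes the level of theory, with the structures held fixed. Level after level on the same structures (the saddle point and the minima on both sides, from B3LYP-D3(BJ)/def2-SVP), the barrier in electronic energy above the separated molecules in the gas phase reads 6.0 kcal/mol at B3LYP-D3(BJ)/def2-SVP, 12.5 kcal/mol at B3LYP/6-31G(d), 8.7 kcal/mol at B3LYP-D3(BJ)/def2-TZVP, 10.1 kcal/mol at M06-2X/6-31G(d) and 10.9 kcal/mol at ωB97M-V/def2-TZVP. Each of the other levels can be set against the level of the geometry. Taken one at a time, in electronic energy in the gas phase, the change from B3LYP-D3(BJ)/def2-SVP to B3LYP/6-31G(d)//B3LYP-D3(BJ)/def2-SVP raises the barrier, counted from the separated molecules, by 6.5 kcal/mol. Next, in electronic energy in the gas phase, the change from B3LYP-D3(BJ)/def2-SVP to B3LYP-D3(BJ)/def2-TZVP//B3LYP-D3(BJ)/def2-SVP raises the barrier, counted from the separated molecules, by 2.7 kcal/mol. Then, in electronic energy in the gas phase, the change from B3LYP-D3(BJ)/def2-SVP to M06-2X/6-31G(d)//B3LYP-D3(BJ)/def2-SVP raises the barrier, counted from the separated molecules, by 4.1 kcal/mol.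

Where does the step lead? Its product is `COC(=O)[C@]1(Br)CC(c2cccs2)=NO1`, with the ring closed. The step has a reaction energy of -35.3 kcal/mol in electronic energy between the minima at the two ends of the path at B3LYP-D3(BJ)/def2-SVP in the gas phase. The path ends with a reaction energy of -45.2 kcal/mol in electronic energy between the minima at the two ends of the path at ωB97M-V/def2-TZVP//B3LYP-D3(BJ)/def2-SVP in the gas phase.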